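The bromo member: `Br[c:10]1[n:3][n:1][cH:9][n:11][n:6]1.C[C:5]#[CH:4]>>C[C:5]1=[CH:4][C@:10]2(Br)[N:3]=[N:1][C@H:9]1[N:11]=[N:6]2`

The (methoxycarbonyl)methyl member: `COC(=O)C[c:10]1[n:3][n:1][cH:9][n:11][n:6]1.C[C:5]#[CH:4]>>COC(=O)C[C@@:10]12[N:3]=[N:1][C@@H:9]([N:11]=[N:6]1)[C:5](C)=[CH:4]2`

The two reactions shown share their class: either one, taken from left to right as drawn, is a Diels-Alder reaction of an azine with an alkyne.

Same in both: the left-hand side holds the alkyne, whose C4 carries hydrogen and whose C5 carries a methyl group, plus a six-membered ring running C10, N3, N1, C9, N11, N6, with hydrogen on C9. The right-hand side is one bicyclic molecule: C10 and C9 are the bridgeheads, joined by three bridges of two atoms each, N3-N1, N6-N11 and C4-C5. Two bonds form, C10-C4 and C9-C5, and these are what the right-hand side has that the left-hand side lacks. No pair of atoms loses its bond altogether. C4-C5, triple on the left, is a double bond on the right. In the former six-membered ring, N3-N1 and N6-N11 are double bonds on the right, while C10-N3, C10-N6, N1-C9 and N11-C9 are single. The one changed group: the bromo member has a bromine atom on C10, the (methoxycarbonyl)methyl member a methylene carbon bearing the ester group. On the left this group stands on a ring carbon, on the right on a bridgehead. On both sides it sits directly on C10, an atom whose bonds change.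

The level B3LYP-D3(BJ)/def2-SVP and the gas phase are common to the four reaction energies; neither kind of energy has structures of its own: structures and harmonic frequencies are those of B3LYP-D3(BJ)/def2-SVP; lower means more negative or less positive, and a lower member is named only where the two differ by more than 1.0 kcal/mol; either member's reaction energy is a difference between the separate, relaxed molecules of the two sides: right-hand side less left-hand side; zero-point correction means adding, for each molecule, the energy that its harmonic vibrations keep at absolute zero.

The bromo member's reaction energy in electronic energy amounts to -39.5 kcal/mol, the (methoxycarbonyl)methyl member's to -40.6 kcal/mol: a difference of 1.1 kcal/mol, and the (methoxycarbonyl)methyl member lies lower.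

Taken in the zero-point-corrected energy, the reaction energy is -36.0 kcal/mol in the bromo member's case and -36.8 kcal/mol in the (methoxycarbonyl)methyl member's, 0.8 kcal/mol from each other: no lower member is named.

The difference, the (methoxycarbonyl)methyl member's reaction energy less the bromo member's, is what a formal exchange would cost or give: the (methoxycarbonyl)methyl member's reaction forwards together with the bromo member's backwards.

As the kind of energy changes, the bromo member's reaction energy shifts by +3.5 kcal/mol, the (methoxycarbonyl)methyl member's by +3.8 kcal/mol; that takes the difference from -1.1 kcal/mol to -0.8 kcal/mol: a change of 0.3 kcal/mol.

In this class, where 100 pairs of 84 reactions are counted, the median shift of a reaction energy is 3.5 kcal/mol in size, the median change of a difference 0.3 kcal/mol; eight in ten differences change by 0.5 kcal/mol or less; ranking is possible in electronic energy for 82 pairs: in the zero-point-corrected energy the ranking comes out the same in 75, opposite in none, too close to call in 7; the pairs counted for the class include this pair.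

If a further pair from the class is to be judged, the difference in electronic energy is kept as the estimate in the zero-point-corrected energy, with 0.5 kcal/mol either way covering eight cases out of ten; of the 82 ranked pairs the ranking survives in 75; single reaction energies are shifted at least twice as much, 3.5 kcal/mol against 0.3 kcal/mol in the median; the counts compare one setting with the other and give no verdict on the harmonic treatment.

Held against that rule, this pair's difference changes by 0.3 kcal/mol, within the rule's 0.5 kcal/mol; the (methoxycarbonyl)methyl member lies lower in electronic energy, while in the zero-point-corrected energy no lower member can be named.

How often such an estimate holds was counted on some computed cases of the class; for further cases it may hold less often.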